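Let us stand at the board with what the forecaster had: the structures, the bonds that change, the level, the medium and the question asked, and no number from any calculation. We write the reaction down: `O=[S:8]1(=O)[CH2:1][C:7](C(F)F)=[CH:2][C@H:5]1c1ccccc1>>O=[S:8]=O.FC(F)[C:7](=[CH2:1])/[CH:2]=[CH:5]\c1ccccc1`. As drawn, from left to right, this step is a cheletropic loss of sulfur dioxide from a 3-sulfolene to a diene.

What can we read off the drawing? The reactant is a five-membered ring. Walking round it, S8 is joined to C1, C1 to C7, C7 to C2, C2 to C5, and C5 back to S8. S8 carries two oxygens and leaves with them. C7 bears the difluoromethyl group and a double bond to C2, C5 bears the phenyl group, and C1 is a plain methylene. Two bonds break, C1-S8 and C5-S8. In the diene, C1-C7 rises to a double bond, C2-C5 rises to a double bond, and C7-C2 drops to a single bond.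

Now the reasoning from those structures alone. The forecaster reasoned that both carbon-sulfur bonds should break in one concerted event. It thought that the barrier should come from partly breaking two fairly strong bonds before the conjugation of the new diene had developed. The forecaster expected phenyl conjugation into the forming diene to ease that cost, though both bonds would still have to stretch a good deal. It argued that loosening C5-S8 should place developing p character on a benzylic carbon, so that bond should be markedly longer at the saddle point. The forecaster mistakenly assumed that the difluoromethyl group should slightly disfavour any build-up of electron density at C7, which this electron-withdrawing group would in fact stabilise, and from that assumption it argued that C1-S8 should stay the shorter of the two. It judged that both bonds should be substantially but incompletely broken at the saddle point, and it concluded that the transition state should sit in the middle of the path.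

We turn to the calculation. The level is B3LYP-D3(BJ)/def2-SVP in the gas phase and the energies are given in electronic energy, unless something else is named; a barrier is counted from the minimum at the reactant end of the path. How high is the climb? The calculation gives a barrier of 18.6 kcal/mol in electronic energy above the minimum at the reactant end of the path at B3LYP-D3(BJ)/def2-SVP in the gas phase. The blind forecast of 29.0 kcal/mol for the barrier in electronic energy above the minimum at the reactant end of the path at B3LYP-D3(BJ)/def2-SVP in the gas phase came out 10.4 kcal/mol too high. For the whole step we have a reaction energy of 3.2 kcal/mol in electronic energy between the minima at the two ends of the path at B3LYP-D3(BJ)/def2-SVP in the gas phase.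

What does the top of the climb look like? The path runs in one stage, and the saddle point has a single imaginary frequency of 280i cm-1. At the methylene end the structure passes from a C1-S8 distance of 1.84 Å at the reactant end of the path to a C1-S8 distance of 2.20 Å at the transition state. The forecast of 2.28 Å for C1-S8 came out 0.08 Å too long, which counts as a hit. At the phenyl end it passes from a C5-S8 distance of 1.89 Å at the reactant end of the path to a C5-S8 distance of 2.53 Å at the transition state. The forecast of 2.55 Å for C5-S8 came out 0.02 Å too long, which counts as a hit.

Next we count electrons in the bonds. The charges are IAO charges and the bond orders are of Wiberg's kind, in the IAO basis. The two breaking bonds show a bond order of 0.41 for C1-S8 at the transition state and a bond order of 0.23 for C5-S8. The carbon framework of the ring carries a bond order of 1.31 for C1-C7, a bond order of 1.38 for C2-C5 and a bond order of 1.47 for C7-C2. On the departing fragment we find S8 with a charge of 1.89 e at the reactant end of the path and S8 with a charge of 1.49 e at the transition state. Looking at what moves in the saddle-point vibration, C1-S8 makes up 65% of the stretching of the two breaking bonds in the imaginary mode, and C5-S8 makes up 35% of the stretching of the two breaking bonds in the imaginary mode.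

How far have the breaking bonds come? C1-S8 has covered 47% of the way to its product bond order at the transition state, and C5-S8 has covered 67% of the way to its product bond order. On average the two breaking bonds stand at 57% of their change in bond order. The blind forecast that the transition state would be central holds: the transition state is central. On the same geometries the more reliable ωB97M-V/def2-TZVP gives this step a barrier of 34.0 kcal/mol and a reaction energy of +14.7 kcal/mol.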